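`C[N+:5](=[CH2:4])[N-:6]C(=O)C(F)(F)F.CNC(=O)[CH:9]=[CH2:3]>>CNC(=O)[C@H:9]1[N:6](C(=O)C(F)(F)F)[N:5](C)[CH2:4][CH2:3]1`

`C[N+:5](=[CH2:4])[N-:6]C(=O)C(F)(F)F.C1CC1[CH:9]=[CH2:3]>>C[N:5]1[CH2:4][CH2:3][C@H:9](C2CC2)[N:6]1C(=O)C(F)(F)F`

As drawn, from left to right, either reaction is a 1,3-dipolar cycloaddition of an azomethine imine to an alkene.

Same in the methylcarbamoyl member and the cyclopropyl member: the dipole. Its methylene carbon C4 is double-bonded to N5, which is formally positive and carries a methyl group. N5 is bonded to N6, which is formally negative and carries a trifluoroacetyl group. The alkene partner is a terminal one in both: C3 is its methylene end, and C9 is the carbon with one hydrogen and the substituent.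

Bonds, for both reactions: C4-C3 forms and N6-C9 forms. No bond breaks as drawn. C4-N5 drops to a single bond, and C3-C9 drops to a single bond. The formal charges on N5 and N6 are gone in the products.

The one thing that differs is the group on C9, an atom that takes a new bond to N6. In the methylcarbamoyl member, C9 carries a carbonyl carbon whose nitrogen bears a methyl group and a hydrogen. In the cyclopropyl member, C9 carries a cyclopropyl ring, bonded through one of its carbons. Either group comes through the drawn reaction intact.

Each product holds a five-membered ring with two neighbouring nitrogens. Going round it: N5, C4, C3, C9, N6. N5 keeps its methyl group, N6 keeps its trifluoroacetyl group, and C9 is a stereocentre holding the methylcarbamoyl or the cyclopropyl group.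

The zero of both barriers is the separated molecules; the geometries come from B3LYP-D3(BJ)/def2-SVP for both levels; no lower barrier is named where the two lie within 1.0 kcal/mol; electronic energy and the gas phase apply to every barrier here.

At M06-2X/def2-TZVP, the methylcarbamoyl member has a barrier of 5.8 kcal/mol and the cyclopropyl member one of 8.6 kcal/mol: the methylcarbamoyl member has the lower barrier, by 2.8 kcal/mol.

At ωB97M-V/def2-TZVP the calculation gives 5.2 kcal/mol for the methylcarbamoyl member and 8.2 kcal/mol for the cyclopropyl member; the gap is 3.0 kcal/mol, and the lower barrier is the methylcarbamoyl member's.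

The change from M06-2X/def2-TZVP to ωB97M-V/def2-TZVP moves the methylcarbamoyl member's barrier by -0.6 kcal/mol and the cyclopropyl member's by -0.4 kcal/mol; the cyclopropyl member's barrier less the methylcarbamoyl member's makes a gap of +2.8 kcal/mol before the change and of +3.0 kcal/mol after, a move of 0.2 kcal/mol.

Taking the counted pairs of the class together, 242 pairs of 267 reactions, a gap moves by 0.2 kcal/mol in the median where a barrier moves by 0.7 kcal/mol (sizes alone), and by 0.4 kcal/mol or less in eight pairs of ten; the order that is called at M06-2X/def2-TZVP, in 189 pairs, stands at ωB97M-V/def2-TZVP in 182, is turned round in none and is too close to call in 7; this pair is one of those counted.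

For a further pair of this class, the gap at ωB97M-V/def2-TZVP is estimated as the gap at M06-2X/def2-TZVP, plus or minus 0.4 kcal/mol in eight cases of ten; the barriers themselves move at least twice as far: 0.7 kcal/mol in the median against 0.2 kcal/mol; what is counted is what the change of level does to a pair's gap, not the error of either level.

This pair's own move of the gap, 0.2 kcal/mol, lies within the 0.4 kcal/mol that covers eight cases of ten; the pair's order holds: the methylcarbamoyl member has the lower barrier at M06-2X/def2-TZVP and at ωB97M-V/def2-TZVP.

How often such an estimate holds was counted on some computed cases of the class; for further cases it may hold less often.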